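We start with the reactant as drawn: `C/[CH:9]=[C:6](\O)N[CH:3]=[O:5]`. An alkene carbon bears a methyl group, its neighbour bears a hydroxyl group and a nitrogen, and that nitrogen carries a formyl group. The product `C[CH:9]1[O:5][CH:3]2N[C:6]21O` is bicyclic, an oxetane ring sharing one edge with an aziridine ring. Two bonds form, C6-C3 and C9-O5.

Atom by atom, the IAO charge, at B3LYP-D3(BJ)/def2-SVP, in e at the reactant end of the path, then at the transition state, then at the product end: C6 0.29, 0.24, 0.26; C9 -0.27, -0.01, 0.09; O5 -0.45, -0.46, -0.41; C3 0.31, 0.18, 0.13.

C3 is the formyl carbon, joined to the nitrogen and doubly bonded to the oxygen in our drawing, and on the way to the transition state C3 has become more negative by 0.13 e: the largest such shift among the labelled atoms. C9 is the alkene carbon with the methyl group on it, and on the way to the transition state C9 has become more positive by 0.26 e: the largest such shift among the labelled atoms. By the transition state the larger part of the shift in charge on the labelled atoms has taken place.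

Once more in the order reactant end of the path, transition state, product end, the bonds that change have these Wiberg orders (IAO basis, at B3LYP-D3(BJ)/def2-SVP): C6-C3 0.01, 0.72, 0.94; C9-O5 0.04, 0.50, 0.91; C6-C9 1.73, 1.19, 0.93; C3-O5 1.76, 1.25, 0.97.

C6-C3 is the edge that the two rings of the product share, while C9-O5 joins the methyl-bearing carbon to the former formyl oxygen; in the calculation, at the transition state C6-C3, which forms, has gone through 77% of its change in bond order, the most among the bonds that form or break, and C9-O5, which forms, through 53%, the least. Added up over the changing bonds that end at one atom, the Wiberg orders at the reactant end of the path, at the transition state and at the product end come to: C3 (C6-C3 and C3-O5): 1.77, 1.97, 1.91, at the transition state neither lowest nor highest by as much as 0.10; C9 (C9-O5 and C6-C9): 1.77, 1.69, 1.84, at the transition state neither lowest nor highest by as much as 0.10.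

The four reacting atoms C6, C3, O5 and C9 make up a ring of four atoms at the transition state, and for this closure we get from the calculation a barrier in electronic energy above the minimum at the reactant end of the path at ωB97M-V/def2-TZVP//B3LYP-D3(BJ)/def2-SVP in the gas phase that comes to 99.9 kcal/mol.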